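`Br[C:6]#[N+:5][O-:8].CS[CH:2]=[CH2:1]`

Student: When the nitrile oxide adds to the vinyl sulfide, how do the two new bonds come about along the path, and where does the top of the climb lie?

Tutor: Start with the ring in which everything happens. The reacting atoms form a ring of five: C1 and C2 from the alkene, and C6, N5 and O8 from the other molecule. The nitrile oxide is `Br[C:6]#[N+:5][O-:8]`. Its carbon C6 carries the bromine and is drawn with a triple bond to N5, which bears a formal positive charge; O8 sits on N5 with a formal negative charge. The alkene is `CS[CH:2]=[CH2:1]`. Here C1 is the methylene end, and C2 carries the methylthio group. The product is `CS[C@H:2]1[O:8][N:5]=[C:6](Br)[CH2:1]1`, a five-membered ring with one oxygen and one nitrogen next to each other.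

Now read off the changes. Two bonds form: C6-C1 is a new bond between carbons, and O8-C2 is a new bond from oxygen to the carbon that holds sulfur. C6-N5 is drawn triple at the start and double in the product. C1-C2 drops to a single bond.

That leaves three questions. How high is the climb? Where on the path does the transition state lie? Do the two new bonds grow side by side, or one after the other?

Two conventions are needed to follow the path. For the energies, barriers are counted from the complex of the two partners; unless something else is named they are given in electronic energy, in the gas phase, at B3LYP-D3(BJ)/def2-SVP. For the bonds, charges are IAO charges and bond orders are Wiberg bond orders in the IAO basis.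

Look at the two open ends of the ring, at the start of the stretch that matters. In the calculation, 1% into the stretch of the path in which the bonds change, the electronic energy at B3LYP-D3(BJ)/def2-SVP in the gas phase stands at 6.4 kcal/mol above the complex of the two partners; C6-C1 is 2.58 Å long (bond order 0.07), O8-C2 is 2.82 Å long (0.04).

Next comes the top itself. The computed path shows a 9.6 kcal/mol barrier in electronic energy above the complex of the two partners at B3LYP-D3(BJ)/def2-SVP in the gas phase. A single-point energy on the same geometries gives a 13.1 kcal/mol barrier in electronic energy above the complex of the two partners at ωB97M-V/def2-TZVP//B3LYP-D3(BJ)/def2-SVP in the gas phase. As for its position, the transition state lies at 22% of the stretch of the path in which the bonds change.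

Beyond the top, keep watching the same two distances, the carbon end and the oxygen end, and set each bond order beside the other. Near the middle of the stretch, 49% into the stretch of the path in which the bonds change, the electronic energy at B3LYP-D3(BJ)/def2-SVP in the gas phase stands at 1.5 kcal/mol below the complex of the two partners; C6-C1 is 1.79 Å long (bond order 0.74), O8-C2 is 2.40 Å long (0.36).

What remains is your question about the sequence of the two new bonds. On that, along the path O8-C2 lags behind C6-C1.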